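`C=C[C:8]#[N+:6][O-:2].C/[N:7]=[CH:5]/CC(F)(F)F`

Two bonds have to be made in this step, C8-N7 and O2-C5: `C=C[C:8]#[N+:6][O-:2].C/[N:7]=[CH:5]/CC(F)(F)F>>C=C[C:8]1=[N:6][O:2][C@@H:5](CC(F)(F)F)[N:7]1C`. The step drawn here, read from left to right, is a 1,3-dipolar cycloaddition of a nitrile oxide to an imine.

On the left stands `C=C[C:8]#[N+:6][O-:2]`. Its C8 carries a vinyl group and is triple-bonded to N6; N6 has the formal positive charge and O2, bonded to N6, the formal negative one. Next to it stands `C/[N:7]=[CH:5]/CC(F)(F)F`, with a methyl group on N7, a trifluoroethyl group on C5, and a double bond between the two. The drawing asks for no bond to break outright. N7-C5 drops to a single bond, and C8-N6 goes from triple to double. N6-O2 is drawn single on both sides. Reading round the new ring on the right, I count five atoms: C8, N6, O2, C5 and N7. The vinyl group stays on C8, the trifluoroethyl group on C5 and the methyl group on N7, and C5 becomes a stereocentre as drawn. So C8 ends up bonded to N7, and O2 to C5.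

Anyone running this wants a handful of answers from the calculation, and I take them in the order the path gives them. For the numbers below, barriers are counted from the complex of the two partners; unless something else is named they are given in electronic energy, in the gas phase, at B3LYP-D3(BJ)/def2-SVP. By bond order is meant the Wiberg bond order in the IAO basis, by charge the IAO charge.

Where does the transition state lie? The transition state comes at 24% of the stretch of the path in which the bonds change. The atoms to look at there are C8 and N7, then O2 and C5. 24% into the stretch of the path in which the bonds change, the electronic energy at B3LYP-D3(BJ)/def2-SVP in the gas phase stands at 13.9 kcal/mol above the complex of the two partners; C8-N7 is 2.04 Å long (bond order 0.32), O2-C5 is 2.45 Å long (0.16).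

How high is that climb? The path's own figure is a 13.9 kcal/mol barrier in electronic energy above the complex of the two partners at B3LYP-D3(BJ)/def2-SVP in the gas phase. Beside it stands a 15.7 kcal/mol barrier in electronic energy above the complex of the two partners at ωB97M-V/def2-TZVP//B3LYP-D3(BJ)/def2-SVP in the gas phase.

How far have the two new bonds come at the transition state? The two forming bonds have made 23% of their change in bond order at the transition state, on average: by that measure (under 40% early, over 60% late) it is early; where it lies on the way, in per cent of the stretch, is another measure.

Do the two new bonds change together or one after the other? Along the path O2-C5 lags behind C8-N7. In numbers, C8-N7 is half changed at 34% of the stretch of the path in which the bonds change, and O2-C5 is half changed at 66% of that stretch. The path runs in two stages through a single transition state, with no minimum between them.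

Now the same atoms again: C8 with N7, O2 with C5. 100% into the stretch of the path in which the bonds change, the electronic energy at B3LYP-D3(BJ)/def2-SVP in the gas phase stands at 26.3 kcal/mol below the complex of the two partners; C8-N7 is 1.43 Å long (bond order 1.02), O2-C5 is 1.46 Å long (0.90). The point at 100% of that stretch is not the path's end: its energy stands 4.5 kcal/mol above the minimum at the product end of the path. The calculation finds a reaction energy in electronic energy between the minima at the two ends of the path at B3LYP-D3(BJ)/def2-SVP in the gas phase that comes to -30.8 kcal/mol.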